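The bonds to be made and broken carry their labels in this reaction, `C[S@@+:8]([CH2:6][CH:7]=[CH2:2])[CH-:9]c1cccc(C#N)c1>>C[S:8][C@@H:9](c1cccc(C#N)c1)[CH2:2][CH:7]=[CH2:6]`: C2-C9 forms and C6-S8 breaks. As drawn, from left to right, this step is a [2,3]-sigmatropic rearrangement of an allylic sulfonium or ammonium ylide. What are you looking at on the left? It is one molecule, the ylide, with a positive formal charge on S8 and a negative formal charge on the neighbouring C9. S8 bears three carbons: a methyl group, C9 and the methylene carbon C6 of an allyl chain. In that chain C6 is bonded to C7, and C7 is joined by a double bond to the terminal methylene carbon C2. C9 carries one hydrogen and a benzene ring with a cyano group meta to the point of attachment. Which other bonds change in the drawing? C2-C7 drops to a single bond, and C7-C6 rises to a double bond. And what is new on the right? You have a neutral thioether in which C9 is a stereocentre bearing hydrogen, the benzene ring, S8 and C2, while C6 is now the terminal methylene carbon of the alkene. Electronic energies in the gas phase, barriers from the reactant at its lowest located minimum; both levels on geometries from B3LYP-D3(BJ)/def2-SVP. This step's barrier reads 1.4 kcal/mol at B3LYP-D3(BJ)/def2-SVP and 7.7 kcal/mol at ωB97M-V/def2-TZVP, a move by +6.3 kcal/mol. In its class, 67 steps computed alike, the same change comes to +6.1 kcal/mol in the median and to between +4.2 kcal/mol and +8.8 kcal/mol in eight of ten: this step lies inside that span. On a next step computed alike the B3LYP-D3(BJ)/def2-SVP barrier and the class's median together estimate the barrier that ωB97M-V/def2-TZVP would give, allowance 2.7 kcal/mol: no fewer than eight of ten counted steps lay within the allowance. By themselves this step's two barriers differ by 6.3 kcal/mol; adding the median gives 7.5 kcal/mol and leaves 0.2 kcal/mol: within the allowance. This step is one of the 67 steps counted.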